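Which bonds change in this step, and how high is its barrier?

Read the groups on the reacting atoms straight off the drawing: `[H]/N=C(\N)[CH:9]([C-:5]=[NH2+:4])[C:2](=C)O>>[H]/N=C(N)/[CH:9]=[C:5](\[C:2](=C)O)[NH2:4]`. A class here gathers steps in which the same bonds change; in this step a carbon-carbon bond forms, a carbon-carbon bond breaks, a carbon-carbon single bond becomes a double bond and a carbon-nitrogen double bond becomes a single bond; its fellow members are steps that start from one molecule, from a public data set, recomputed here. The class takes in which changing bonds share an atom and leaves out all else in a structure; in size the members go up to 9 non-hydrogen atoms.

The two structures are isomers, with the same atoms on both sides. In the reactant, C9 carries one hydrogen, an amidine carbon, C5 and C2. That amidine carbon, next to the reacting atoms, bears an amino group and an imine nitrogen. C5 has only two neighbours, C9 and N4, and holds a formal negative charge. N4 is doubly bonded to C5, carries two hydrogens and holds a formal positive charge. C2 is an enol carbon: it carries a hydroxyl group and a double bond to a methylene end. This hydroxyl-bearing vinyl unit is what changes its neighbour, passing from C9 to C5: C2-C9 breaks and C2-C5 forms. C5-N4 drops to a single bond, and C5-C9 rises to a double bond. At the saddle point, C2, C5 and C9 form a ring of three atoms, with N4 outside it. The product is a neutral diene: the new double bond C5-C9 stands next to the double bond from C2 to the methylene end, C5 now bears C2 and an amino group, and C9 bears its hydrogen and the amidine carbon.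

B3LYP-D3(BJ)/def2-SVP, gas phase, for energies, geometries and harmonic frequencies alike; in this class one molecule passes through the saddle point, and both barriers count from the minimum at the reactant end of the path. The zero-point energy is the vibrational energy left at absolute zero; the saddle point's share less the starting point's is added to the electronic barrier. This step's barrier is 46.2 kcal/mol in electronic energy and 44.0 kcal/mol with zero-point energy: a correction of -2.2 kcal/mol. -1.7 kcal/mol is the median correction over 114 of the class's steps, and -2.2 kcal/mol to -1.3 kcal/mol holds four in five of them; the step told here lies at the lower end of that range. The rule to carry over: electronic barrier less 1.7 kcal/mol gives the barrier with zero-point energy, within 0.5 kcal/mol for at least four in five counted steps. For this step the median correction gives 44.5 kcal/mol, the computed barrier 44.0 kcal/mol: a gap of 0.5 kcal/mol, inside the margin.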